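Start with what sits where. The azide `CC[N:7]=[N+:9]=[N-:5]` carries the ethyl group on N7, N9 is the middle nitrogen, and N5 is the bare terminal nitrogen. The alkene `C[C:2](C)=[CH:6][N+](=O)[O-]` has two methyl groups on C2, and C6 next to it holds one hydrogen and the nitro group. Each molecule thus has two distinct ends, and the azide can lie across the double bond in two ways. That is the whole fork.

In the first orientation, N7-C2 and N5-C6 form: `CC[N:7]=[N+:9]=[N-:5].C[C:2](C)=[CH:6][N+](=O)[O-]>>CC[N:7]1[N:9]=[N:5][C@H:6]([N+](=O)[O-])[C:2]1(C)C`. Here the nitro-bearing carbon ends up at the terminal nitrogen, and the carbon with the two methyl groups ends up at the ethyl-bearing nitrogen. In the second orientation, N7-C6 and N5-C2 form: `CC[N:7]=[N+:9]=[N-:5].C[C:2](C)=[CH:6][N+](=O)[O-]>>CC[N:7]1[N:9]=[N:5][C:2](C)(C)[C@@H:6]1[N+](=O)[O-]`. Now the nitro-bearing carbon sits at the substituted nitrogen. Either way, a five-membered ring closes, and C2-C6 and N7-N9 each drop to a single bond.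

What could be said from the drawings alone? The forecaster reasoned that the nitro group would make the double bond strongly accepting and that the azide would supply the electrons. It expected the empty orbital of the alkene to be concentrated on C2 and the filled orbital of the azide to be concentrated on N7. Matching those ends should pair N7 with C2 and N5 with C6. The forecaster thought that the nitro group would stabilise the charge building at C6 in that arrangement. Against this, the two methyl groups on C2 would come to stand next to the ethyl group on N7. The forecaster judged that those groups would erode the preference. The forecaster judged that the electronic matching would still outweigh them. The forecaster expected that the nitro-bearing carbon at terminal nitrogen path would have the lower barrier, and it guessed a figure for the gap.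

The level here is ωB97M-V/def2-TZVP//B3LYP-D3(BJ)/def2-SVP in the gas phase and the kind of energy electronic energy, save where another is named; a barrier is measured from the separated molecules. The blind forecast that the nitro-bearing carbon at terminal nitrogen path would have the lower barrier holds: the barrier in electronic energy above the separated molecules at ωB97M-V/def2-TZVP//B3LYP-D3(BJ)/def2-SVP in the gas phase on the nitro-bearing carbon at substituted nitrogen path, 19.7 kcal/mol, is higher than that on the nitro-bearing carbon at terminal nitrogen path, 17.8 kcal/mol. As for the size: the blind forecast of 2.0 kcal/mol for the gap by which the nitro-bearing carbon at terminal nitrogen path would lie below the other, both barriers taken in electronic energy above the separated molecules at ωB97M-V/def2-TZVP//B3LYP-D3(BJ)/def2-SVP in the gas phase, came out 0.1 kcal/mol too large, which counts as a hit.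

In the calculation, the nitro-bearing carbon at terminal nitrogen path is favoured over the nitro-bearing carbon at substituted nitrogen path, of the paths computed. Put as one number, the barrier in electronic energy above the separated molecules at ωB97M-V/def2-TZVP//B3LYP-D3(BJ)/def2-SVP in the gas phase of the nitro-bearing carbon at terminal nitrogen path lies 1.9 kcal/mol below that of the nitro-bearing carbon at substituted nitrogen path.

Next, the saddle points, one at a time, and the two new bonds at each. Take the pair from the first orientation: N7-C2 at the transition state of the nitro-bearing carbon at terminal nitrogen path, 2.07 Å, is shorter than N5-C6, 2.17 Å. The second orientation has the two carbons swapped between the nitrogen ends: N7-C6 at the transition state of the nitro-bearing carbon at substituted nitrogen path, 2.11 Å, is longer than N5-C2, 2.03 Å. On that path the reacting atoms form a ring of five atoms at the transition state.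

The bond orders are of Wiberg's kind, in the IAO basis, at B3LYP-D3(BJ)/def2-SVP. How far have the two forming bonds come on each path, and how evenly? The two paths are about the same in the mean share of their change in bond order that the two forming bonds have made and the synchronicity, all at the transition state. And where do the saddle points stand along the way? The transition state is early in both paths.

Now the product side. The two products `CC[N:7]1[N:9]=[N:5][C@H:6]([N+](=O)[O-])[C:2]1(C)C` and `CC[N:7]1[N:9]=[N:5][C:2](C)(C)[C@@H:6]1[N+](=O)[O-]` both hold N7, N9, N5, C6 and C2 in their ring, with C2 bonded to N7 in the first and C6 bonded to N7 in the second. For their reaction energies, the reaction energy in electronic energy between the separate, relaxed molecules of the two sides at ωB97M-V/def2-TZVP//B3LYP-D3(BJ)/def2-SVP in the gas phase on the nitro-bearing carbon at terminal nitrogen path, -29.2 kcal/mol, is higher than that on the nitro-bearing carbon at substituted nitrogen path, -34.7 kcal/mol.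

Last, a look at the barriers with the method used for the geometries: the barrier in electronic energy above the separated molecules at B3LYP-D3(BJ)/def2-SVP in the gas phase on the nitro-bearing carbon at substituted nitrogen path, 13.0 kcal/mol, and that on the nitro-bearing carbon at terminal nitrogen path, 12.5 kcal/mol, are about the same.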